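Read from the structures in `Brc1ccc([N+:5]([CH-:7][CH:1]=[CH2:2])=[CH2:9])cc1>>Brc1ccc([N:5]2[CH:7]=[CH:1][CH2:2][CH2:9]2)cc1`, both reacting atoms are terminal methylene carbons: C9 is doubly bonded to N5, and C2 is doubly bonded to C1 at the end of a vinyl group. The step drawn here, read from left to right, is a 1,5-electrocyclisation of a C-vinyl azomethine ylide. The reactant is neutral overall and carries two formal charges, plus on N5 and minus on C7, and C7 is the carbon that joins N5 to the vinyl group. N5, the atom next to C9, also carries a para-bromophenyl group, with the bromine on the ring carbon opposite the nitrogen. The product has no formal charges: it is a ring of five atoms, N5, C7, C1, C2 and C9, with the para-bromophenyl group on its nitrogen. One bond is new on the product side, C9-C2, and it closes that ring. No connection between two atoms is gone outright; the other changes in the drawing are changes of bond order. N5-C9 drops to a single bond, C1-C2 drops to a single bond, and C7-C1 rises to a double bond. The two reaction energies told here are taken between the reactant and the product, each at its lowest located minimum, as the product side's energy less the reactant side's; everything here is at B3LYP-D3(BJ)/def2-SVP in the gas phase, the geometries and harmonic frequencies too; the class is one in which one molecule becomes another; 298.15 K, every species an ideal gas at 1 atm. This step has an electronic reaction energy of -43.2 kcal/mol; in free energy it stands at -41.4 kcal/mol: a correction of +1.8 kcal/mol. The correction splits into +2.0 kcal/mol from zero-point energy and thermal enthalpy and -0.2 kcal/mol from the entropy term. Taking every class together, over 14,077 computed steps in which one molecule becomes another, none larger than 26 non-hydrogen atoms, the median of the corrections is 0.0 kcal/mol and four in five fall between -1.7 kcal/mol and +2.8 kcal/mol; without a class to go by, the estimate is the electronic reaction energy itself, give or take 2.8 kcal/mol. Set apart as this class, 124 counted steps show a median correction of +2.7 kcal/mol, with +2.1 kcal/mol to +3.2 kcal/mol for four in five; the step told here stands under that range. With the class known, add 2.7 kcal/mol to a further step's electronic reaction energy to get the one in free energy, with a margin of 0.6 kcal/mol (how far that range reaches from its median); a margin here is on the correction alone, not on the reaction energy's own accuracy. Worked on this step, the rule by the count of molecules keeps -43.2 kcal/mol; computed: -41.4 kcal/mol; 1.8 kcal/mol apart, inside the count's margin of 2.8 kcal/mol. Worked with the class's median, -43.2 kcal/mol plus 2.7 kcal/mol comes to -40.5 kcal/mol, 0.9 kcal/mol from the computed -41.4 kcal/mol, outside the class's margin of 0.6 kcal/mol; the nearer estimate is the class's.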